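The question is which bonds change between which labelled atoms in the step `C[CH:2](C)[CH:1](C)[CH:5](N)[CH:3]=O>>C/[CH:1]=[CH:5]\N.C[CH:2](C)[CH:3]=O`, and how high its barrier stands.

C3 is the carbon of a formyl group: it carries a doubly bonded oxygen and one hydrogen. C5, its neighbour in the chain, bears an amino group and one hydrogen. C1, bonded to C5 on the other side, bears a methyl group and one hydrogen. C2, bonded to C1, bears two methyl groups and one hydrogen, and with them forms an isopropyl group. The reactant is an open-chain amino aldehyde in which the four carbons C3, C5, C1 and C2 stand in a row.

A class means here the same pattern of bonds that form, break or change their order, between the same elements; its members are steps of two public data sets, computed anew.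

One molecule enters the step and two leave it. Two carbon-carbon bonds break: C5-C3, which holds the formyl group on C5, and C1-C2, which holds the isopropyl group on C1. One bond forms: C2-C3, which joins the two outer carbons of the row. C5-C1 rises to a double bond. No bond to hydrogen, nitrogen or oxygen is on the list of changes, and the methyl groups, the amino group and the carbon-oxygen double bond stand as they were drawn. At the saddle point the reacting atoms C1, C2, C3 and C5 form a ring of four atoms. New in the products are the double bond of the enamine `C/[CH:1]=[CH:5]\N`, drawn with the methyl group on C1 and the amino group on C5 on the same side, and the formyl group on C2 in the aldehyde `CC(C)C=O`.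

Geometries from B3LYP-D3(BJ)/def2-SVP; on them electronic energies in the gas phase, barriers from the minimum at the reactant end of the path. +1.4 kcal/mol: by so much this step's barrier moves from M06-2X/def2-TZVP, 93.5 kcal/mol, to ωB97M-V/def2-TZVP, 94.9 kcal/mol. In its class, 413 steps computed alike, the same change comes to +0.6 kcal/mol in the median and to between -0.9 kcal/mol and +1.7 kcal/mol in eight of ten: this step lies inside that span. What to allow for on a next step of this class computed alike: 1.5 kcal/mol around the barrier at M06-2X/def2-TZVP with the class's median added, as in eight of ten or more of these steps. For this step the sum is 94.1 kcal/mol and the barrier at ωB97M-V/def2-TZVP 94.9 kcal/mol: 0.8 kcal/mol apart, within the allowance; with nothing added the two barriers lie 1.4 kcal/mol apart; this step is one of the 413 steps counted.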